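`FC(F)(F)[C:2]#[N+:4][S-:7].O=S(=O)(c1ccc(Cl)cc1)[C:9]#[N:5]`

To make: C2-N5 and S7-C9. C2-N4 and N5-C9 each drops to a double bond. All four stand in `FC(F)(F)[C:2]#[N+:4][S-:7].O=S(=O)(c1ccc(Cl)cc1)[C:9]#[N:5]>>O=S(=O)(c1ccc(Cl)cc1)[c:9]1[s:7][n:4][c:2](C(F)(F)F)[n:5]1`. As drawn, from left to right, this step is a 1,3-dipolar cycloaddition of a nitrile sulfide to a cyano group.

The molecule on the left is the nitrile sulfide, a short chain with three heavy atoms in its reacting part. C2 carries a trifluoromethyl group and is triply bonded to N4, which has the formal plus charge. S7 sits at the end of the chain and has the formal minus charge. The partner is a sulfonyl cyanide. Its cyano group is C9 triply bonded to N5, and C9 is attached to a sulfonyl sulfur that also bears a para-chlorophenyl ring.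

The drawing pairs the ends one way: the carbon end of the nitrile sulfide meets the nitrogen end of the cyano group, and the sulfur end meets the carbon end. No bond breaks outright, and no atom leaves, so every atom of both molecules ends up in the product.

That product is a single molecule, a thiadiazole, whose five-membered ring runs through S7, N4, C2, N5 and C9. In it, C2 still bears the trifluoromethyl group, and C9 still bears the sulfonyl group with its para-chlorophenyl ring. The formal charges on N4 and S7 are gone, and the product is drawn neutral.

A single level serves throughout, B3LYP-D3(BJ)/def2-SVP in the gas phase, for geometries and harmonic frequencies too; throughout this class two molecules become one; both reaction energies are taken between the separate, relaxed molecules of the two sides, the reactant side's energy being taken off the product side's. For this step the calculation gives a reaction energy of -67.8 kcal/mol in electronic energy and of -64.2 kcal/mol with zero-point energy: its correction is +3.6 kcal/mol. Zero-point energy is what vibrations hold even at absolute zero; two molecules end as one, so free motion has turned into further vibrations, and the product side holds more zero-point energy. For the 22,029 computed steps of whatever class in which two molecules become one, the largest with 28 non-hydrogen atoms, around a median of +4.5 kcal/mol, four in five of the corrections lie from +3.4 kcal/mol to +5.6 kcal/mol; a step of an unknown class can go by this: add 4.5 kcal/mol to its electronic reaction energy, give or take 1.1 kcal/mol. That margin comes from the classes counted, most of them cycloadditions, and holds less often outside them. The 61 steps counted for this class have their median correction at +3.7 kcal/mol, and four in five of the corrections lie between +3.4 kcal/mol and +4.9 kcal/mol; the step told here stands inside that range. The class's rule gives a further step's reaction energy with zero-point energy as its electronic reaction energy plus 3.7 kcal/mol, give or take 1.2 kcal/mol, that range's farthest reach from its median; it is the correction's spread that the margin measures: how accurate the reaction energy is at this level is another matter. On this step, by the count of molecules alone, -67.8 kcal/mol plus 4.5 kcal/mol gives -63.3 kcal/mol, 0.9 kcal/mol from the computed -64.2 kcal/mol: inside the count's margin of 1.1 kcal/mol. With the class's median instead, -67.8 kcal/mol plus 3.7 kcal/mol makes -64.1 kcal/mol, 0.1 kcal/mol away from the computed -64.2 kcal/mol, inside the class's margin of 1.2 kcal/mol; the nearer estimate is the class's.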